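`C[C:8]1(C)[O:3][CH:1]=[C:2]1c1ncco1`

The bond O3-C8 has to break in `C[C:8]1(C)[O:3][CH:1]=[C:2]1c1ncco1>>C[C:8](C)=[C:2](c1ncco1)[CH:1]=[O:3]`, and O3-C1, C2-C8 and C1-C2 change their drawn order. As drawn, from left to right, this step is a four-electron ring opening of a 2H-oxete. The reactant `C[C:8]1(C)[O:3][CH:1]=[C:2]1c1ncco1` is a four-membered ring of O3, C1, C2 and C8, with a double bond between C1 and C2 and with O3 linking C1 to C8. C8 carries two methyl groups, C1 carries one hydrogen, and C2 carries an oxazole ring, attached through the carbon that stands between the nitrogen and the oxygen of that ring. As O3-C8 breaks, O3-C1 rises to a double bond, C2-C8 rises to a double bond, and C1-C2 drops to a single bond. The product `C[C:8](C)=[C:2]([CH:1]=[O:3])c1ncco1` is an alpha,beta-unsaturated aldehyde: C1 is the aldehyde carbon, C2 is the alpha carbon, which holds the aldehyde group and the oxazole ring on one end of the new alkene, and C8 is the beta carbon, which holds the two methyl groups on the other end. The zero of every barrier is the reactant at its lowest located minimum; the barriers told here are electronic energies, all at B3LYP-D3(BJ)/def2-SVP; the geometries are those optimised in the gas phase, and a solvent model enters by single-point energies on them. This step has a barrier of 22.4 kcal/mol in the gas phase and one of 20.7 kcal/mol in a conductor-like polarizable continuum model of acetonitrile, a shift of -1.7 kcal/mol with the change of medium. Looking at all 318 counted steps of this class, the shift of the barrier has -1.7 kcal/mol as its median and -2.4 kcal/mol to -0.8 kcal/mol as the span of eight in ten; this step belongs to those counted and lies within that span. Should a further step of the class come up, to get the barrier in the conductor-like model of acetonitrile, take 1.7 kcal/mol off the one in the gas phase, the margin being 0.9 kcal/mol (so far does the span reach from its median); such a margin leaves the continuum model's own error aside; more than half of the median shift is margin here (0.9 kcal/mol of 1.7 kcal/mol): the direction carries to a further step, the size much less so. Put to this step, the rule gives 22.4 kcal/mol less 1.7 kcal/mol, or 20.7 kcal/mol: to the tenth the barrier computed in the conductor-like model of acetonitrile; the barrier in the gas phase, left as it is, lies 1.7 kcal/mol from the value computed in the conductor-like model of acetonitrile.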